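Drawn with its labels, the step is `COC[C:4](=[O:7])/[CH:8]=[CH:3]\[O:2][C:5](C)=O>>COC/[C:4]([O:7][C:5](C)=O)=[CH:8]/[CH:3]=[O:2]`; on the left, a methoxymethyl group sits on the ketone carbon C4 and an acetyl group sits on the enol oxygen O2. The step drawn here, read from left to right, is a 1,5-shift of an acyl group between the two oxygens of an enol ester of a 1,3-dicarbonyl compound.

The reactant is an open chain. C4 holds its carbonyl oxygen O7, the methylene carbon of the methoxymethyl group and the alkene carbon C8. C8 bears one hydrogen and is joined by a double bond to C3, which bears one hydrogen and the oxygen O2. Across that double bond, C4 and O2 stand cis as drawn. The three carbons C4, C8 and C3 thus form the link between O7 and O2. O2 is the ester oxygen, bound to C5, the carbonyl carbon of the acetyl group. C5 also carries a methyl group and its own carbonyl oxygen, and both stay on C5 throughout the step.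

At C5, O7-C5 forms and O2-C5 breaks, which passes the acetyl group from one oxygen to the other. In the chain between the two oxygens, O7-C4 drops to a single bond, C4-C8 rises to a double bond, C8-C3 drops to a single bond and C3-O2 rises to a double bond.

What is new in the product `COC/[C:4](=[CH:8]/[CH:3]=[O:2])[O:7][C:5](C)=O` is an enol ester at O7, on a C4 that keeps its methoxymethyl group, and an aldehyde at C3, with O2 as its carbonyl oxygen. Across the new double bond, O7 and C3 stand cis as drawn.

Gas phase, electronic energies, barriers from the reactant at its lowest located minimum; the geometries come from B3LYP-D3(BJ)/def2-SVP. This step's barrier reads 14.3 kcal/mol at B3LYP/def2-SVP and 14.2 kcal/mol at B3LYP-D3(BJ)/def2-SVP, a move by -0.1 kcal/mol. For that change the class's median is -0.1 kcal/mol over 160 steps computed alike; eight of ten lie between -1.7 kcal/mol and +0.3 kcal/mol; this step lies inside that span. A small median move, -0.1 kcal/mol: on a next step of this class computed alike allow for 1.6 kcal/mol around the barrier at B3LYP/def2-SVP with the median added: so near the sum came to the barrier at B3LYP-D3(BJ)/def2-SVP in eight of ten or more of these steps. Held against this step: the sum, 14.2 kcal/mol, lies 0.0 kcal/mol from the barrier at B3LYP-D3(BJ)/def2-SVP, 14.2 kcal/mol: inside the allowance.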